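The forecaster's first thought was that this should be a single cyclic event, a hydrogen shift tied to the making of a carbon-oxygen bond. Before going on, the structures as drawn. The reaction is `C[CH:7]=[O:2].NO[CH:4]=[CH2:9]>>C/[C-:7]=[O+:2]/[CH:4](ON)[CH3:9]`, and partner A is `C[CH:7]=[O:2]`, which bears O2, C7 and H7, and partner B is `[CH2:9]=[CH:4]ON`, which bears C4 and C9. The aldehyde hydrogen H7 sits on the carbonyl carbon C7. C4 is the alkene carbon that carries the aminooxy group, and C9 is the methylene end. Reading across the arrow: C7-H7 breaks, H7-C9 forms, O2-C4 forms. The product is drawn with a formal negative charge on C7 and a formal positive charge on O2, and C7 keeps only its methyl group as a substituent. The reacting atoms C7, H7, C9, C4 and O2 close a ring of five at the transition state.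

Now the forecast itself. The forecaster reasoned that the aminooxy group would push electron density toward C9 and let C4 carry positive character as O2 comes in. It reasoned that the methyl group on C7 could do only a small amount for the developing negative charge. The forecaster thought that the product, with its two opposite charges side by side and no group to spread them, would lie high above the complex of the reactants. It reasoned that giving up the aldehyde hydrogen's bond and reshaping the carbonyl group should cost more than the new bonds pay back. From such a product the forecaster inferred that the transition state should look like it and come late. The hydrogen was expected to be past the midpoint of its transfer, with C7-H7 stretched and H7-C9 close to made. The barrier was expected to be very high.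

On to the calculated geometry, starting with the bond being given up. The calculation gives C7-H7 measuring 1.12 Å at the reactant end of the path and C7-H7 measuring 1.76 Å at the transition state. On that length: the forecast of 1.40 Å for C7-H7 is 0.36 Å shorter than the calculated value. For the bond that receives the hydrogen, the calculation gives H7-C9 measuring 1.19 Å and H7-C9 measuring 1.10 Å at the product end of the path. On that one: the blind forecast of 1.35 Å for H7-C9 at the transition state is 0.16 Å longer than the calculated value. The carbon-oxygen contact comes out as O2-C4 measuring 2.01 Å, against O2-C4 measuring 1.46 Å at the product end of the path.

Next question: how far has each bond come at the saddle point? A note for later reading: charges are IAO charges and bond orders are Wiberg bond orders in the IAO basis, at B3LYP-D3(BJ)/def2-SVP. By that count, C7-H7 stands at 75% of its change in bond order at the transition state, and H7-C9 stands at 73% of its change in bond order. For the third bond, O2-C4 stands at 44% of its change in bond order. As a single figure, on average the three forming and breaking bonds stand at 64% of their change in bond order. On the position of the saddle point: the blind forecast that the transition state would be late holds: the saddle point is late.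

Last question: how high is the climb? Convention for my notes: unless something else is named, an energy here is an electronic energy at M06-2X/def2-TZVP on geometries from B3LYP-D3(BJ)/def2-SVP in the gas phase, and a barrier is counted from the complex of the two partners. For the far end of the path the calculation gives a reaction energy in electronic energy between the minima at the two ends of the path at M06-2X/def2-TZVP//B3LYP-D3(BJ)/def2-SVP in the gas phase that comes to 31.3 kcal/mol. For the climb itself it gives a barrier in electronic energy above the complex of the two partners at M06-2X/def2-TZVP//B3LYP-D3(BJ)/def2-SVP in the gas phase that comes to 53.5 kcal/mol. On the barrier: the blind forecast of 45.0 kcal/mol for the barrier in electronic energy above the complex of the two partners at M06-2X/def2-TZVP//B3LYP-D3(BJ)/def2-SVP in the gas phase lies 8.5 kcal/mol under the calculated value.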